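`CC(C)(C)[C:7]1=[CH:8][C@H:4]2[N:9]=[N:11][C@:1]1(C)[N:6]=[N:10]2`

The reactant is a bicycle with two bridgehead carbons, C1 and C4, joined by three bridges: the azo bridges N6-N10 and N9-N11 and the alkene bridge C7-C8. C1 carries a methyl group and is bonded to C7, which bears a tert-butyl group. C4 carries a hydrogen and is bonded to the alkene carbon C8, which also carries a hydrogen. C1 is further bonded to N6 and N11, and C4 to N10 and N9.

The reaction as drawn is `CC(C)(C)[C:7]1=[CH:8][C@H:4]2[N:9]=[N:11][C@:1]1(C)[N:6]=[N:10]2>>CC(C)(C)[c:7]1[c:1](C)[n:11][n:9][cH:4][cH:8]1.[N:10]#[N:6]`. As drawn, from left to right, this step is a retro-Diels-Alder loss of dinitrogen from the bicyclic adduct of an azine and an alkyne. The bonds that break are C1-N6 and N10-C4, and atoms N6 and N10 leave as dinitrogen. The ring left behind in `Cc1nnccc1C(C)(C)C` has six members, with two adjacent nitrogen atoms.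

From these structures the forecaster reasoned that the step would release a great deal of energy because a bicyclic framework would be traded for a stable ring and the triple bond of dinitrogen. With so large a gap the transition state should come early. The forecaster argued that the barrier would be small because the azo nitrogens already held a double bond and would need only a short pull to reach the triple bond. It reasoned that C1-N6 would be the weaker of the two breaking bonds because C1 was the more substituted bridgehead. It thought that the methyl group and the adjacent alkene would also support any positive or radical character at C1. The forecaster concluded that C1-N6 would lengthen ahead of N10-C4. The whole event should run in a single stage through one transition state.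

For what follows, the level is B3LYP-D3(BJ)/def2-SVP in the gas phase, the energies are given in electronic energy and a barrier is counted from the minimum at the reactant end of the path, unless something else is named. By bond order is meant the Wiberg bond order in the IAO basis, by charge the IAO charge.

Where does the transition state lie? The transition state lies at 13% of the stretch of the path in which the bonds change. Looking at C1 and C4, the point at 13% of the stretch of the path in which the bonds change has an electronic energy at B3LYP-D3(BJ)/def2-SVP in the gas phase of 1.0 kcal/mol above the minimum at the reactant end of the path, with 1.70 Å for C1-N6 (bond order 0.70), 1.67 Å for N10-C4 (0.72). The energy of that structure yields a barrier that comes to 1.9 kcal/mol in electronic energy above the minimum at the reactant end of the path at ωB97M-V/def2-TZVP//B3LYP-D3(BJ)/def2-SVP in the gas phase. The path itself has a barrier that comes to 1.0 kcal/mol in electronic energy above the minimum at the reactant end of the path at B3LYP-D3(BJ)/def2-SVP in the gas phase. The blind forecast of 13.0 kcal/mol for the barrier in electronic energy above the minimum at the reactant end of the path at B3LYP-D3(BJ)/def2-SVP in the gas phase lies 12.0 kcal/mol over the calculated value. Regarding the position of the saddle point, the blind forecast that the transition state would be early holds: the two breaking bonds have made 22% of their change in bond order at the transition state, on average: by that measure (under 40% early, over 60% late) it is early; where it lies on the way, in per cent of the stretch, is another measure.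

Do C1-N6 and N10-C4 change together or one after the other? The blind forecast that C1-N6 would change before N10-C4 along the path does not hold: along the path C1-N6 and N10-C4 change together. In the calculation, C1-N6 is half changed at 32% of the stretch of the path in which the bonds change, and N10-C4 is half changed at 33% of that stretch. As to the profile, the blind forecast that the path would run in one stage holds: the path has a single stage.

Returning to C1 and C4, the point at 73% of the stretch of the path in which the bonds change has an electronic energy at B3LYP-D3(BJ)/def2-SVP in the gas phase of 31.3 kcal/mol below the minimum at the reactant end of the path, with 2.22 Å for C1-N6 (bond order 0.11), 2.23 Å for N10-C4 (0.12). The path goes on beyond the point at 73% of that stretch: the energy there is still 29.8 kcal/mol above the minimum at the product end of the path. The step has a reaction energy of -61.1 kcal/mol in electronic energy between the minima at the two ends of the path at B3LYP-D3(BJ)/def2-SVP in the gas phase.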